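The groups on the reacting atoms can be read off the drawing: `O=c1o[cH:6][cH:2][cH:3][cH:9]1.N#Cc1ccc([CH:8]=[CH2:5])cc1>>N#Cc1ccc([C@@H:8]2[C@H:9]3C(=O)O[C@H:6]([CH:2]=[CH:3]3)[CH2:5]2)cc1`. As drawn, from left to right, this step is a Diels-Alder reaction of a 2-pyrone with an alkene.

What stands at the ends of the pyrone? The pyrone `O=c1[cH:9][cH:3][cH:2][cH:6]o1` is a six-membered ring of five carbons and one oxygen, and its ring oxygen is bonded to the carbonyl carbon, an ester group held within the ring. C6 is bonded to the ring oxygen and carries one hydrogen. C9 is bonded to the carbonyl carbon and also carries one hydrogen. C2 and C3 stand between these two ends, with one hydrogen on each.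

What stands on the alkene? In `[CH2:5]=[CH:8]c1ccc(C#N)cc1`, C5 is a methylene end with two hydrogens. C8 carries one hydrogen and a phenyl ring, and that ring bears a cyano group para to C8.

Which atoms become bonded? Two bonds form: C9-C8 and C6-C5. The pyrone end at the carbonyl carbon is joined to the alkene carbon with the phenyl ring, and the pyrone end at the ring oxygen is joined to the methylene end.

What becomes of the double bonds? C8-C5 drops to a single bond. C9-C3 drops to a single bond, and C2-C6 drops to a single bond. C3-C2 rises to a double bond. No bond is drawn as broken.

What is the product? It is one bicyclic molecule, `N#Cc1ccc([C@H:8]2[CH2:5][C@H:6]3[CH:2]=[CH:3][C@@H:9]2C(=O)O3)cc1`. C9 and C6 are its bridgeheads, and three bridges join them: the carbonyl carbon with the ring oxygen, C3 with C2, and C8 with C5.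

Each reaction energy is taken between the separate, relaxed molecules of the two sides; electronic energies in the gas phase are used throughout; one set of geometries, optimised at B3LYP-D3(BJ)/def2-SVP, serves both levels. For this step the calculation gives a reaction energy of -22.9 kcal/mol at B3LYP-D3(BJ)/def2-SVP and of -28.6 kcal/mol at ωB97M-V/def2-TZVP; that is a shift of -5.7 kcal/mol. For this class (317 counted steps), the median shift is -5.2 kcal/mol and eight of ten fall between -6.4 kcal/mol and -4.2 kcal/mol; among those counted, this step lies inside that span. For a further step in this class, the estimate of the reaction energy at ωB97M-V/def2-TZVP is the value at B3LYP-D3(BJ)/def2-SVP less 5.2 kcal/mol, give or take 1.2 kcal/mol (how far that span reaches from its median); the margin is on the shift between the two levels alone, not on how accurate either level is. On this step: -22.9 kcal/mol less 5.2 kcal/mol gives -28.1 kcal/mol; the calculation at ωB97M-V/def2-TZVP has -28.6 kcal/mol; the two values lie 0.5 kcal/mol apart, inside the margin.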